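Start with what you can read off the two molecules as drawn, `Fc1ccc([N:5]=[N+:1]=[N-:8])cc1` and `CCO[C:2](C)=[CH2:4]`. In the azide, look at the chain of three nitrogens. N5 carries a benzene ring with a fluorine atom opposite the chain, N1 stands in the middle with a formal plus charge, and N8 sits at the open end with a formal minus charge. In the alkene, C2 carries a methyl group and an ethoxy group, whose oxygen is bonded straight to C2. C4, at the other end of the double bond, is a methylene end with nothing on it but two hydrogens.

Now put the two side by side, with the same labels on the atoms: `Fc1ccc([N:5]=[N+:1]=[N-:8])cc1.CCO[C:2](C)=[CH2:4]>>CCO[C@:2]1(C)[N:8]=[N:1][N:5](c2ccc(F)cc2)[CH2:4]1`.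

The step drawn here, read from left to right, is a 1,3-dipolar cycloaddition of an azide to an alkene.

Read the drawing from left to right, atom by atom. On the right-hand side N5 is bonded to C4 and N8 to C2, so you have two new bonds, N5-C4 and N8-C2. C4-C2 drops to a single bond. N5-N1 drops to a single bond as well. The product, `CCO[C@@:2]1(C)[CH2:4][N:5](c2ccc(F)cc2)[N:1]=[N:8]1`, holds a five-membered ring of three nitrogens and two carbons. The ethoxy and methyl groups stay on C2, and the fluorinated benzene ring stays on N5.

That is what the structures give you; what they leave open lies between them. You need two conventions for what comes next. Unless something else is named, barriers are counted from the complex of the two partners and given in electronic energy, in the gas phase, at B3LYP-D3(BJ)/def2-SVP. Also, bond orders are Wiberg bond orders in the IAO basis.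

Now walk along the path with your eye on N5 and C4, and on N8 and C2: at 27% of the stretch of the path in which the bonds change, the electronic energy at B3LYP-D3(BJ)/def2-SVP in the gas phase is 25.3 kcal/mol above the complex of the two partners, with N5-C4 at 2.26 Å (bond order 0.20), N8-C2 at 2.30 Å (0.19).

Where does the transition state lie? The transition state lies at 42% of the stretch of the path in which the bonds change.

How high does it stand? The calculation gives a 27.4 kcal/mol barrier in electronic energy above the complex of the two partners at B3LYP-D3(BJ)/def2-SVP in the gas phase. Beside it stands a 31.6 kcal/mol barrier in electronic energy above the complex of the two partners at ωB97M-V/def2-TZVP//B3LYP-D3(BJ)/def2-SVP in the gas phase.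

Is that transition state early or late? At the transition state the two forming bonds stand, on average, at 36% of their change in bond order; under 40% counts as early and over 60% as late, so it is early; the per cent of the stretch measures something else, the place on the way.

The path runs in one stage.

And where do N5-C4 and N8-C2 stand on the far side of the transition state? At 75% of the stretch of the path in which the bonds change, the electronic energy at B3LYP-D3(BJ)/def2-SVP in the gas phase is 13.0 kcal/mol above the complex of the two partners, with N5-C4 at 1.77 Å (bond order 0.77), N8-C2 at 1.80 Å (0.72). The path goes on beyond the point at 75% of that stretch: the energy there is still 29.6 kcal/mol above the minimum at the product end of the path. For this step you have a -16.6 kcal/mol reaction energy in electronic energy between the minima at the two ends of the path at B3LYP-D3(BJ)/def2-SVP in the gas phase.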